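`FC(F)[C@@H:4]1[CH:11]=[CH:9][CH2:5][CH:3]=[CH:7]1>>FC(F)[c:4]1[cH:11][cH:9][cH:5][cH:3][cH:7]1.[H][H]`

`COC(=O)c1ccc([C@@H:4]2[CH:11]=[CH:9][CH2:5][CH:3]=[CH:7]2)cc1>>COC(=O)c1ccc(-[c:4]2[cH:11][cH:9][cH:5][cH:3][cH:7]2)cc1.[H][H]`

Read from left to right, both reactions drawn here are of one class: each is a loss of dihydrogen from a cyclohexa-1,4-diene to an arene.

The difluoromethyl member and the 4-(methoxycarbonyl)phenyl member share one reacting core: a six-membered carbon ring with two carbon-carbon double bonds. Around that ring the atoms run C4, C11, C9, C5, C3, C7, with C11-C9 and C3-C7 drawn double. C4 and C5 stand opposite each other. C4 carries the reacting hydrogen H4, and C5 carries the reacting hydrogen H5 beside a second hydrogen that stays on the ring. In both members the same bonds are drawn to change: H4-C4 breaks, C5-H5 breaks, and H4-H5 forms. The ring bonds C4-C11, C4-C7, C9-C5 and C5-C3 are drawn single in each reactant; in each product all the ring bonds belong to a benzene ring.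

The one group that differs sits directly on C4, an atom whose bond to hydrogen breaks, and its own bond to C4 stays intact. In the difluoromethyl member this group is a single carbon bearing two fluorines and one hydrogen. In the 4-(methoxycarbonyl)phenyl member it is a phenyl ring joined to C4 through one ring carbon, with a methyl ester at the para position of that phenyl ring. The difluoromethyl member gives difluoromethylbenzene. The 4-(methoxycarbonyl)phenyl member gives a biaryl that keeps the methyl ester. Each also gives dihydrogen, made of H4 and H5.

The two barriers have the same kind of zero: the reactant at its lowest located minimum; every barrier below is an electronic energy at B3LYP-D3(BJ)/def2-SVP; a gap is called only where it is larger than 1.0 kcal/mol; no structure is optimised anew in the solvent model: the geometries are the gas-phase ones. In the gas phase the barrier is 47.9 kcal/mol for the difluoromethyl member and 45.2 kcal/mol for the 4-(methoxycarbonyl)phenyl member, a gap of 2.7 kcal/mol with the 4-(methoxycarbonyl)phenyl member as the lower. In a conductor-like polarizable continuum model of acetonitrile the calculation gives 47.2 kcal/mol for the difluoromethyl member and 44.9 kcal/mol for the 4-(methoxycarbonyl)phenyl member; between the two lies a gap of 2.3 kcal/mol, the 4-(methoxycarbonyl)phenyl member being the lower. Going from the gas phase to the conductor-like model of acetonitrile, the barrier of the difluoromethyl member moves by -0.7 kcal/mol, that of the 4-(methoxycarbonyl)phenyl member by -0.3 kcal/mol; taken as the 4-(methoxycarbonyl)phenyl member's barrier less the difluoromethyl member's, the gap is -2.7 kcal/mol in the gas phase and -2.3 kcal/mol in the conductor-like model of acetonitrile, a move of 0.4 kcal/mol. Among 107 counted pairs that 71 reactions of the class form, a barrier's move has a median size of 0.3 kcal/mol, a gap's move one of 0.1 kcal/mol, and eight of ten gaps move by no more than 0.2 kcal/mol; of the 45 pairs whose gap is called in the gas phase, the order in the conductor-like model of acetonitrile is the same in 44, the reverse in none and too close to call in 1; this pair is among those counted. When a further pair of the class is taken up, the gap in the gas phase carries over to the conductor-like model of acetonitrile as it is, within 0.2 kcal/mol in eight cases of ten; against a gap's 0.1 kcal/mol, a barrier's own median move is 0.3 kcal/mol: twice as much or more; how true the continuum model is lies outside these numbers. With 0.4 kcal/mol, the move of this pair's gap lies beyond the allowance of 0.2 kcal/mol; and the order stands: the lower barrier is the 4-(methoxycarbonyl)phenyl member's in the gas phase and in the conductor-like model of acetonitrile.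

How often such an estimate holds was counted on some computed cases of the class; for further cases it may hold less often.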